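`C[C:5](=[CH2:9])[N-:8][N+:1]#[C:7]c1ccccc1`

Bonds to begin with: which of C7-C9, N8-C5, C7-N1, C5-C9 and N8-N1 have to be made, and which broken, in `C[C:5](=[CH2:9])[N-:8][N+:1]#[C:7]c1ccccc1>>C[C:5]1=[N:8][N:1]=[C:7](c2ccccc2)[CH2:9]1`? To answer that, you read the two structures one at a time. On the left stands `[CH2:9]=[C:5](C)[N-:8][N+:1]#[C:7]c1ccccc1`, an open chain that runs C9, C5, N8, N1, C7. What links these atoms? C5-C9 is drawn as a double bond, N8-C5 and N8-N1 as single bonds, and C7-N1 as a triple bond. Where are the charges? N8 carries a formal negative charge and N1 a formal positive one. And what sits on these atoms? C9 is a methylene end with two hydrogens. C5 bears a methyl group, C7 bears a phenyl group, and N8 and N1 bear no group at all.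

On the right stands `C[C:5]1=[N:8][N:1]=[C:7](c2ccccc2)[CH2:9]1`, neutral as drawn, and it holds a five-membered ring. Walk round that ring and you meet C5, N8, N1, C7, C9, and then C5 again. The methyl group is still on C5 and the phenyl group is still on C7. C9 keeps its two hydrogens and now stands in the ring between C5 and C7.

The step drawn here, read from left to right, is a 1,5-electrocyclisation of an N-vinyl nitrile imine.

So what happens to each bond? C7-C9 forms: this new bond joins the two ends of the chain and closes the ring. It is the one bond that has to be made, and as drawn, none of the five is broken outright. The others change their order. N8-C5 rises to a double bond. C5-C9 drops to a single bond. C7-N1, a triple bond on the left, is a double bond on the right. N8-N1 is drawn single on both sides, so the drawing gives you no change to read there. You can now count the charges too: the formal charges on N8 and N1 are gone from the right-hand structure. Now for the path itself, which runs from the open chain to the ring. Where along that path does the saddle point lie, and how does its place go with the reaction energy?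

Counted from the minimum at the reactant end of the path, the energies are electronic, at B3LYP-D3(BJ)/def2-SVP in the gas phase; how far a bond has come is measured by the share made of its change in Wiberg bond order from end to end of the path. 17.1 kcal/mol is the barrier, -40.3 kcal/mol the reaction energy. The saddle point in numbers: C7-C9 2.41 Å (bond order 0.32). The forming bond has come 27% of its way at the saddle point; the 104 steps of its class computed alike show a median of 26%, eight of ten between 25% and 28%: this step lies at the upper edge of that span, within a point of its end. Up to a reaction energy of -39.9 kcal/mol, their median, these steps make up the more downhill half, with saddle points at a median of 26%; the other half at 27%: within a point of each other: in this class the two halves do not part; this step is of the more downhill half. Over 154 classes computed alike the classes' saddle points lie at a median of 26% in the most downhill third of the classes, by their median reaction energies (-108.0 kcal/mol to -35.0 kcal/mol), of 39% in the middle third and of 51% in the third at the uphill end (-10.0 kcal/mol to +38.3 kcal/mol); this step's class, at -39.9 kcal/mol, stands in the first third; for related steps textbooks know this direction, the more downhill the earlier the saddle point, as the Hammond postulate. Within 2 points of the median of this step's class: there lie eight of ten or more of its steps, and so much a next step of the class has to allow for. B3LYP-D3(BJ)/def2-SVP puts this step's reaction energy too high: on the same geometries ωB97M-V/def2-TZVP gives -51.5 kcal/mol. At ωB97M-V/def2-TZVP the median reaction energy for this step's class would be about -51 kcal/mol in place of -39.9 kcal/mol.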